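I start with what sits on the reacting atoms. In `O/[C-:6]=[NH+:3]/C1CC1`, C6 has two neighbours as drawn: the oxygen of a hydroxyl group and N3. C6 carries the formal negative charge and is double-bonded to N3. N3 carries the formal positive charge, one hydrogen and a cyclopropyl ring of three carbons. The other molecule is ethane, `C[CH3:5]`. Its C5 bears a methyl group, and H5 is one of the hydrogens on C5. The whole reaction is `O/[C-:6]=[NH+:3]/C1CC1.C[CH3:5]>>C[CH2:5][CH:6](O)[NH:3]C1CC1`.

Now I compare the two sides. On the right, C6 holds four neighbours: the hydroxyl oxygen, N3, C5 and the former H5. C6-H5 forms. C6-C5 forms. C5-H5 breaks. C6-N3 drops to a single bond. That makes two bonds formed and one broken. N3 keeps its hydrogen and its ring, and the formal charges are gone. C5 keeps its methyl group and its two other hydrogens.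

I have three questions. How high is the barrier? Where on the path does the transition state lie? Do the bonds change together or one after the other?

I need conventions for the numbers. Throughout, the level is B3LYP-D3(BJ)/def2-SVP in the gas phase and the energies are given in electronic energy, unless something else is named; a barrier is counted from the complex of the two partners. Also, charges are IAO charges and bond orders are Wiberg bond orders in the IAO basis.

I begin with three distances: C6 to H5, C6 to C5, and C5 to H5. At 2% of the stretch of the path in which the bonds change the electronic energy at B3LYP-D3(BJ)/def2-SVP in the gas phase is 5.5 kcal/mol above the complex of the two partners, with C6-H5 at 1.98 Å (bond order 0.06), C6-C5 at 2.87 Å (0.05), C5-H5 at 1.10 Å (0.90).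

Next I look for the top of the climb. The transition state comes at 53% of the stretch of the path in which the bonds change, and judged by how far the bond changes have come, the transition state is late. I note its shape: C5, H5 and C6 make a ring of three atoms in the transition state, and C6-N3 lies outside that ring.

Now the height. The calculation gives a barrier in electronic energy above the complex of the two partners at B3LYP-D3(BJ)/def2-SVP in the gas phase that comes to 40.8 kcal/mol. Beside it stands a barrier in electronic energy above the complex of the two partners at ωB97M-V/def2-TZVP//B3LYP-D3(BJ)/def2-SVP in the gas phase that comes to 49.3 kcal/mol.

On to my last question. The path runs in one stage. I take the bonds one by one. For the new bond to H5, C6-H5 reaches half of its change at 42% of the stretch of the path in which the bonds change. For the bond to H5 that breaks, C5-H5 reaches half of its change at 42% of that stretch. For the new bond between the two carbons, C6-C5 reaches half of its change at 53% of that stretch.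

I also compare the bonds at the saddle point itself, using C6-C5 as the reference. At the transition state, C6-C5 is less advanced than C6-H5, and at the transition state, C5-H5 is further along than C6-C5.

Past the top, I check the same three distances once again. At 75% of the stretch of the path in which the bonds change the electronic energy at B3LYP-D3(BJ)/def2-SVP in the gas phase is 20.3 kcal/mol above the complex of the two partners, with C6-H5 at 1.09 Å (bond order 0.93), C6-C5 at 2.26 Å (0.66), C5-H5 at 2.38 Å (0.00). At 75% of that stretch the path is not yet at its end: the energy there lies 46.7 kcal/mol above the minimum at the product end of the path. For the step as a whole I take a reaction energy in electronic energy between the minima at the two ends of the path at B3LYP-D3(BJ)/def2-SVP in the gas phase that comes to -26.4 kcal/mol.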